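`C1CC([C:6](=[O:3])[SiH3:9])C1`

This case can be opened from the drawing alone. In the reactant, C6 carries a double bond to O3, a silyl group through Si9 and a cyclobutyl ring, and O3 has no other partner. The reaction as drawn is `C1CC([C:6](=[O:3])[SiH3:9])C1>>C1CC([C:6][O:3][SiH3:9])C1`. The step drawn here, read from left to right, is a 1,2-shift of silicon from carbon to oxygen in an acylsilane. Si9-O3 forms and Si9-C6 breaks. C6-O3 drops to a single bond. On the right, C6 is bonded only to O3 and to the ring.

From these structures one would expect two opposing pulls. The forecaster reasoned that the strong preference of silicon for oxygen would favour the new bond. It also reasoned that losing the carbonyl pi bond and creating a carbene centre would cost more than that bond returns. It concluded that the product should lie well above the reactant and that the transition state should be late, with silicon already largely bonded to oxygen. The forecaster pictured a bridged arrangement of three atoms, with Si9 leaning toward O3. It expected Si9-O3 to change before Si9-C6. The forecaster argued that a single bridged transition state would give a path in one stage. The forecaster reasoned that the barrier would have to pay for disrupting the carbonyl pi bond on the way to a high-lying carbene, and it guessed a figure for that climb.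

The calculation can now speak to these points. For all that comes next, barriers are counted from the minimum at the reactant end of the path; unless something else is named they are given in electronic energy, in the gas phase, at B3LYP-D3(BJ)/def2-SVP. For the bonds, the charges are IAO charges and the bond orders are of Wiberg's kind, in the IAO basis.

Consider Si9 and its two neighbours, O3 and C6. 24% into the stretch of the path in which the bonds change, the electronic energy at B3LYP-D3(BJ)/def2-SVP in the gas phase stands at 35.2 kcal/mol above the minimum at the reactant end of the path; Si9-O3 is 1.95 Å long (bond order 0.29), Si9-C6 is 1.95 Å long (0.68).

Where does the transition state lie? The transition state comes at 51% of the stretch of the path in which the bonds change. The blind forecast that the transition state would be late holds: judged by how far the bond changes have come at the transition state, 62% on average (under 40% early, over 60% late), the transition state is late; the per cent of the stretch says where it lies on the way, which is another measure.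

How high is the climb? The calculation gives a 29.7 kcal/mol barrier in electronic energy above the minimum at the reactant end of the path at ωB97M-V/def2-TZVP//B3LYP-D3(BJ)/def2-SVP in the gas phase. The path itself carries a 37.0 kcal/mol barrier in electronic energy above the minimum at the reactant end of the path at B3LYP-D3(BJ)/def2-SVP in the gas phase. The blind forecast of 32.0 kcal/mol for the barrier in electronic energy above the minimum at the reactant end of the path at B3LYP-D3(BJ)/def2-SVP in the gas phase was 5.0 kcal/mol too low.

Do Si9-O3 and Si9-C6 change together or one after the other? Si9-O3 is half changed at 35% of the stretch of the path in which the bonds change, and Si9-C6 is half changed at 46% of that stretch. The blind forecast that Si9-O3 would change before Si9-C6 along the path has the numbers leaning in its favour: they put Si9-O3 ahead, though not by enough on every measure for a firm call. On the shape of the path, the forecast that the path would run in one stage holds: along the path the bonds change in one stage.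

Past the saddle point, Si9 and its two bonds are again the place to look. 74% into the stretch of the path in which the bonds change, the electronic energy at B3LYP-D3(BJ)/def2-SVP in the gas phase stands at 36.4 kcal/mol above the minimum at the reactant end of the path; Si9-O3 is 1.76 Å long (bond order 0.58), Si9-C6 is 2.24 Å long (0.27). The step as a whole comes to a reaction energy of 35.0 kcal/mol in electronic energy between the minima at the two ends of the path at B3LYP-D3(BJ)/def2-SVP in the gas phase.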